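`CC[N+:5](=[CH2:7])[O-:6].C[C:1]#[C:9]C1CCC1`

One group is swapped, and only one: the nitrogen N5 carries an ethyl group in `C=[N+]([O-])CC` and a cyclopropyl group in `C=[N+]([O-])C1CC1`. The partner in both reactions is the same alkyne, `CC#CC1CCC1`. Drawn for the cyclopropyl member, the step is `C1CC1[N+:5](=[CH2:7])[O-:6].C[C:1]#[C:9]C1CCC1>>C[C:1]1=[C:9](C2CCC2)[O:6][N:5](C2CC2)[CH2:7]1`. C7 bonds to C1 and O6 bonds to C9, so a five-membered ring closes, and C7-N5 drops to a single bond and C1-C9 to a double bond. N5 gains no new bond of its own, but it is joined to both C7 and O6, and each of those atoms gains one. The swapped group therefore sits on the atom between the two that gain bonds.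

As someone choosing between these two starting materials, I have plain questions. What does the swap do to the barrier? What happens at each new bond, what charges sit on the reacting atoms, and where does the step end?

Unless something else is named, an energy here is an electronic energy at ωB97M-V/def2-TZVP on geometries from B3LYP-D3(BJ)/def2-SVP in the gas phase and a barrier is counted from the separated molecules. On the barrier, from the ethyl member to the cyclopropyl member the barrier in electronic energy above the separated molecules at ωB97M-V/def2-TZVP//B3LYP-D3(BJ)/def2-SVP in the gas phase goes up by 1.4 kcal/mol, from 14.0 kcal/mol to 15.4 kcal/mol.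

Now to the transition states, where the charges are IAO charges and the bond orders are of Wiberg's kind, in the IAO basis, at B3LYP-D3(BJ)/def2-SVP. The transition state is early in both members. Take the new bonds one at a time. How far has C7-C1 come in each member, and how far has O6-C9 come? Then the four atoms at the ends of those bonds: what charge does each carry? The two members are about the same in the share of its change in bond order that C7-C1 has made, the share of its change in bond order that O6-C9 has made, the charge on C7, the charge on O6, the charge on C1 and the charge on C9, all at the transition state.

Next, the end of the step. Each product, `CC[N:5]1[CH2:7][C:1](C)=[C:9](C2CCC2)[O:6]1` and `C[C:1]1=[C:9](C2CCC2)[O:6][N:5](C2CC2)[CH2:7]1`, holds the ring of N5, C7, C1, C9 and O6. For these two products, the reaction energy in electronic energy between the separate, relaxed molecules of the two sides at ωB97M-V/def2-TZVP//B3LYP-D3(BJ)/def2-SVP in the gas phase for the ethyl member, -50.1 kcal/mol, and that for the cyclopropyl member, -50.7 kcal/mol, are about the same.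

Finally, the barrier in electronic energy above the separated molecules at B3LYP-D3(BJ)/def2-SVP in the gas phase for the ethyl member, 8.9 kcal/mol, is lower than that for the cyclopropyl member, 10.4 kcal/mol.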